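On the board stands `CC[N+:1](=[CH2:4])[O-:7].C/[CH:6]=[CH:5]/CO>>CC[N:1]1[CH2:4][C@H:6](C)[C@@H:5](CO)[O:7]1`. We have two bonds to make, C4-C6 and O7-C5. C4-N1 drops to a single bond, and C6-C5 drops to a single bond. The step drawn here, read from left to right, is a 1,3-dipolar cycloaddition of a nitrone to an alkene.

Let us read the left side of the arrow one partner at a time. On one side stands `CC[N+:1](=[CH2:4])[O-:7]`. Its three reacting atoms run C4, N1, O7: C4 is a methylene end, double-bonded to N1; N1 carries the ethyl group and a formal positive charge; O7 is singly bonded to N1 and carries a formal negative charge. On the other side stands `C/[CH:6]=[CH:5]/CO`. Its two reacting atoms are C6 and C5, joined by a double bond; C6 carries a methyl group, C5 carries a hydroxymethyl group, and the two groups stand trans across that double bond as drawn.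

Now the right side of the arrow. The product is `CC[N:1]1[CH2:4][C@H:6](C)[C@@H:5](CO)[O:7]1`, and it carries a five-membered ring. Walking round that ring we meet N1, C4, C6, C5 and O7, and then N1 again. The formal charges on N1 and O7 are gone from the drawing. The methyl group and the hydroxymethyl group sit on neighbouring ring carbons, C6 and C5, and the ethyl group stays on N1. The transition state on this path is exo, taking the methyl group as the reference.

We need a convention for all that comes next: the setting, unless another is named: electronic energy, B3LYP-D3(BJ)/def2-SVP, the gas phase, with a barrier measured from the complex of the two partners. Bond orders are Wiberg bond orders in the IAO basis and charges are IAO charges.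

We walk from the reactant end and keep our eyes on C4 and C6, and on O7 and C5. 26% of the way along the stretch of the path in which the bonds change, the electronic energy at B3LYP-D3(BJ)/def2-SVP in the gas phase lies 12.6 kcal/mol above the complex of the two partners; C4-C6 measures 2.36 Å (bond order 0.19), O7-C5 measures 2.37 Å (0.15).

Where along this stretch does the transition state lie? The transition state is reached at 48% of the stretch of the path in which the bonds change. The two forming bonds have made 41% of their change in bond order at the transition state, on average: by that measure (under 40% early, over 60% late) it is central; where it lies on the way, in per cent of the stretch, is another measure.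

How high does it stand above the complex? The calculation gives a 16.7 kcal/mol barrier in electronic energy above the complex of the two partners at B3LYP-D3(BJ)/def2-SVP in the gas phase. Beside it stands a 19.5 kcal/mol barrier in electronic energy above the complex of the two partners at ωB97M-V/def2-TZVP//B3LYP-D3(BJ)/def2-SVP in the gas phase. The path runs in one stage.

Then we return to C4-C6 and O7-C5. 97% of the way along the stretch of the path in which the bonds change, the electronic energy at B3LYP-D3(BJ)/def2-SVP in the gas phase lies 9.5 kcal/mol below the complex of the two partners; C4-C6 measures 1.58 Å (bond order 0.94), O7-C5 measures 1.63 Å (0.83). The path goes on beyond the point at 97% of that stretch: the energy there is still 10.1 kcal/mol above the minimum at the product end of the path. The step has a reaction energy of -19.6 kcal/mol in electronic energy between the minima at the two ends of the path at B3LYP-D3(BJ)/def2-SVP in the gas phase.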